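Question: which bonds change between the two sides of this step, and what margin belongs on a further step of its class? In `N#Cc1cccc([C@@H:5]([F:9])[CH2:4][SiH3:3])c1>>N#Cc1cccc([CH:5]=[CH2:4])c1.[F:9][SiH3:3]`, C5 bears F9, one hydrogen and a benzene ring, and the neighbouring C4 is a methylene carbon bearing the silyl group of Si3. As drawn, from left to right, this step is a four-centre beta-elimination of a 2-substituted ethylsilane. The reactant is a benzene ring with two substituents meta to each other: a cyano group and the fluorinated two-carbon chain, attached through C5. That chain ends in Si3, which carries three hydrogens and has C4 as its fourth partner. C5 is a stereocentre as drawn, with its configuration defined. On the product side stand two separate molecules. One is the alkene `[CH2:4]=[CH:5]c1cccc(C#N)c1`, in which C4 is a terminal methylene carbon and C5 is the alkene carbon on the ring. The other is fluorosilane `[F:9][SiH3:3]`, in which Si3 bears F9. Two bonds of the reactant are gone on the product side: Si3-C4 breaks and C5-F9 breaks. One bond is new: Si3-F9 forms. F9 passes from C5 to Si3. C4-C5 rises to a double bond. With three partners on the product side, C5 is a stereocentre no longer. By reaction energy is meant the difference between the separate, relaxed molecules of the two sides; the geometries come from B3LYP-D3(BJ)/def2-SVP and stay the same at both levels; the comparison is of electronic energies in the gas phase. From M06-2X/def2-TZVP to ωB97M-V/def2-TZVP this step's reaction energy goes from -16.4 kcal/mol to -14.3 kcal/mol: the reaction energy shifts by +2.1 kcal/mol. Within the class, over 158 counted steps, shifts run from +0.2 kcal/mol to +2.1 kcal/mol in eight cases of ten, with a median of +1.1 kcal/mol; among those counted, this step lies at the upper end of that span. Given a further step of the class, the reaction energy at ωB97M-V/def2-TZVP is estimated as the one at M06-2X/def2-TZVP plus 1.1 kcal/mol; the margin is 1.0 kcal/mol, as far as that span reaches from the median; the margin is on the shift between the two levels alone, not on how accurate either level is. On this step: -16.4 kcal/mol plus 1.1 kcal/mol gives -15.3 kcal/mol; at ωB97M-V/def2-TZVP the calculation gives -14.3 kcal/mol; the difference, 1.0 kcal/mol, is inside the margin.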